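Which atoms join in this step, and what sits on each of them before and after?

Good question; let us read it off the groups on the reacting atoms as drawn: `Cl[C:5]#[N+:6][O-:2].C/[N:7]=[CH:4]/CC(F)(F)F>>C[N:7]1[C:5](Cl)=[N:6][O:2][C@@H:4]1CC(F)(F)F`. As drawn, from left to right, this step is a 1,3-dipolar cycloaddition of a nitrile oxide to an imine.

On the left stands the nitrile oxide `[O-:2][N+:6]#[C:5]Cl`. A chlorine sits on its carbon C5, and C5 is joined by a triple bond to N6, which bears a formal positive charge. The oxygen O2 on N6 bears a formal negative charge. Beside it stands the imine `C/[N:7]=[CH:4]/CC(F)(F)F`. Its nitrogen N7 bears a methyl group, and its carbon C4 bears one hydrogen and a methylene group, which in turn carries a trifluoromethyl group. N7 and C4 are joined by a double bond.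

On the right stands the product `C[N:7]1[C:5](Cl)=[N:6][O:2][C@@H:4]1CC(F)(F)F`, one ring of five atoms: N7, C5, N6, O2 and C4. Two bonds are new, C5-N7 and O2-C4. No bond is gone outright. N7-C4 drops to a single bond, and C5-N6 stands as a double bond on this side. The formal charges of the left side are absent from the product. C4 now has four different partners, N7, O2, hydrogen and the methylene carbon, and is drawn with one defined configuration.

By reaction energy is meant the difference between the separate, relaxed molecules of the two sides; one set of geometries, optimised at B3LYP-D3(BJ)/def2-SVP, serves both levels; the comparison is of electronic energies in the gas phase. The reaction energy of this step is -50.2 kcal/mol at B3LYP-D3(BJ)/def2-SVP, -44.3 kcal/mol at B3LYP-D3(BJ)/def2-TZVP: a shift of +5.9 kcal/mol. Within the class, over 74 counted steps, the shift has its median at +5.4 kcal/mol; +4.2 kcal/mol to +6.8 kcal/mol holds eight of ten; among those counted, this step lies inside that span. On a further step of the class, its reaction energy at B3LYP-D3(BJ)/def2-SVP plus 5.4 kcal/mol stands for the one at B3LYP-D3(BJ)/def2-TZVP, give or take 1.4 kcal/mol, that span's farthest reach from its median; the margin tells how well the one level can stand in for the other in this class, not how accurate either is. Worked on this step, -50.2 kcal/mol plus 5.4 kcal/mol makes -44.8 kcal/mol, where B3LYP-D3(BJ)/def2-TZVP gives -44.3 kcal/mol, a gap of 0.5 kcal/mol, inside the margin. This step's reaction energy is better taken from ωB97M-V/def2-TZVP, which on the same geometries gives -54.9 kcal/mol.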